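`C[C:4]#[N+:8][CH2-:3].C[N:6](C)/[CH:1]=[CH:2]/C=O`

Two bonds have to be made: C4-C1 forms and C3-C2 forms. They join the two ends of `C[C:4]#[N+:8][CH2-:3]` to the two alkene carbons of `C[N:6](C)/[CH:1]=[CH:2]/C=O`. No bond of either molecule is broken outright.

What does the ring closure leave? C4, N8 and C3 of one molecule and C2 and C1 of its partner end up in a five-membered ring, `C[C:4]1=[N:8][CH2:3][C@@H:2](C=O)[C@@H:1]1[N:6](C)C`. C1-C2 drops to a single bond, and C4-N8 drops from a triple to a double bond. C1 keeps its dimethylamino group at N6, and C2 keeps its formyl group.

In what shape do the reacting atoms meet? The saddle point has the formyl group s-cis to the C1-C2 double bond, and it was optimised, like the minima on both sides of it, at B3LYP-D3(BJ)/def2-SVP in the gas phase. Every other level named below is a single point on those structures.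

How are the energies counted? By this convention: barriers are counted from the separated molecules; unless something else is named they are given in electronic energy, in the gas phase, at B3LYP-D3(BJ)/def2-SVP.

What does each of the other levels do to the barrier of this step? The one closest in name to the geometry's own level comes first: set against B3LYP-D3(BJ)/def2-SVP, B3LYP/def2-SVP//B3LYP-D3(BJ)/def2-SVP raises the barrier, counted from the separated molecules, by 9.4 kcal/mol, both in electronic energy in the gas phase.

What of the two levels that share another name? With one basis set, set against B3LYP-D3(BJ)/def2-SVP, M06-2X/6-311+G(d,p)//B3LYP-D3(BJ)/def2-SVP moves the barrier, counted from the separated molecules, by 0.3 kcal/mol, which counts as about the same, both in electronic energy in the gas phase. With the other basis set, set against B3LYP-D3(BJ)/def2-SVP, M06-2X/def2-TZVP//B3LYP-D3(BJ)/def2-SVP raises the barrier, counted from the separated molecules, by 1.8 kcal/mol, both in electronic energy in the gas phase.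

And the remaining level? There, set against B3LYP-D3(BJ)/def2-SVP, PBE0-D3(BJ)/def2-TZVP//B3LYP-D3(BJ)/def2-SVP moves the barrier, counted from the separated molecules, by 0.6 kcal/mol, which counts as about the same, both in electronic energy in the gas phase.

How high, then, is the barrier itself in each case? In the same order of levels, the geometry's own standing at the head, keeping the structures of the saddle point and of the minima on both sides as B3LYP-D3(BJ)/def2-SVP gave them, the barrier in electronic energy above the separated molecules in the gas phase is 3.6 kcal/mol at B3LYP-D3(BJ)/def2-SVP, 13.0 kcal/mol at B3LYP/def2-SVP, 3.9 kcal/mol at M06-2X/6-311+G(d,p), 5.4 kcal/mol at M06-2X/def2-TZVP and 2.9 kcal/mol at PBE0-D3(BJ)/def2-TZVP.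

How much energy separates the two sides of the step? The geometry's own level yields a reaction energy of -54.5 kcal/mol in electronic energy between the separate, relaxed molecules of the two sides at B3LYP-D3(BJ)/def2-SVP in the gas phase. Next in the order stands a reaction energy of -45.4 kcal/mol in electronic energy between the separate, relaxed molecules of the two sides at B3LYP/def2-SVP//B3LYP-D3(BJ)/def2-SVP in the gas phase. The pair of levels with the shared name has a reaction energy of -63.0 kcal/mol in electronic energy between the separate, relaxed molecules of the two sides at M06-2X/6-311+G(d,p)//B3LYP-D3(BJ)/def2-SVP in the gas phase and a reaction energy of -60.1 kcal/mol in electronic energy between the separate, relaxed molecules of the two sides at M06-2X/def2-TZVP//B3LYP-D3(BJ)/def2-SVP in the gas phase. The remaining single point comes out as a reaction energy of -62.2 kcal/mol in electronic energy between the separate, relaxed molecules of the two sides at PBE0-D3(BJ)/def2-TZVP//B3LYP-D3(BJ)/def2-SVP in the gas phase.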